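Student: Which bonds have to change across this step, and what can I carry over to a further step of its class?

Tutor: In `CS[C:5](=[S:2])[O:8][CH2:3][CH2:1]N(C)C(C)=O>>CS[C:5]([SH:2])=[O:8].CC(=O)N(C)[CH:1]=[CH2:3]` the bonds to settle are H1-S2, which forms, and H1-C1 and C3-O8, which break. The step drawn here, read from left to right, is a Chugaev elimination. The reactant `CS[C:5](=[S:2])[O:8][CH2:3][CH2:1]N(C)C(C)=O` is a dithiocarbonate. Its C5 is double-bonded to S2, singly bonded to O8, and carries a methylthio group. O8 is joined to C3, a methylene carbon, and C3 is joined to C1, a second methylene carbon that holds H1 and a nitrogen. That nitrogen bears a methyl group and an acetyl group. Two molecules stand on the product side. C5-S2 drops to a single bond and O8-C5 rises to a double bond, which gives `CS[C:5](=[O:8])[SH:2]`, a thiol in which the sulfur S2 and the methylthio group both sit on the carbonyl carbon C5. C1-C3 rises to a double bond, which gives `[CH2:3]=[CH:1]N(C)C(C)=O`, an enamide with the nitrogen on C1 and with C3 as a terminal methylene. At the transition state the reacting atoms H1, S2, C5, O8, C3 and C1 form a ring of six atoms.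

The comparison is of electronic energies in the gas phase; reaction energies are differences between the separate, relaxed molecules of the two sides; both levels are run on one set of geometries, from B3LYP-D3(BJ)/def2-SVP. This step's reaction energy is 9.1 kcal/mol at M06-2X/def2-TZVP and 8.3 kcal/mol at ωB97M-V/def2-TZVP; the shift is -0.8 kcal/mol. Within the class, over 148 counted steps, the median shift is -0.8 kcal/mol and eight of ten fall between -1.5 kcal/mol and -0.3 kcal/mol; this step, one of those counted, lies inside that span. With a further step of this class in hand, the reaction energy at ωB97M-V/def2-TZVP is estimated as the one at M06-2X/def2-TZVP less 0.8 kcal/mol; 0.7 kcal/mol is the margin (how far that span reaches from its median); what the margin covers is the shift's spread among the counted steps, not the error of either level. On this step 9.1 kcal/mol less 0.8 kcal/mol gives 8.3 kcal/mol, which is the value computed at ωB97M-V/def2-TZVP to the tenth.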